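`CC(=O)[CH:4]=[N+:6]=[N-:7].CC/[CH:3]=[CH:1]/C=O`

The bonds to be made are C4-C1 and N7-C3, and no bond is broken outright, in the reaction `CC(=O)[CH:4]=[N+:6]=[N-:7].CC/[CH:3]=[CH:1]/C=O>>CC[C@H:3]1[N:7]=[N:6][C@H:4](C(C)=O)[C@@H:1]1C=O`. The step drawn here, read from left to right, is a 1,3-dipolar cycloaddition of a diazo compound to an alkene. The diazo component is diazoacetone. Its C4 carries one hydrogen and an acetyl group and is doubly bonded, as drawn, to N6. N6 bears the formal positive charge and is joined in turn to the terminal N7, which bears the formal negative charge. The alkene component is an unsaturated aldehyde with a chain of five carbons. Its double bond lies between C3 and C1. C3 carries one hydrogen and an ethyl group, C1 carries one hydrogen and the formyl group, and the ethyl and formyl groups are drawn trans across the double bond. The carbon end of the diazo compound, C4, becomes bonded to C1, the alkene carbon with the formyl group. The terminal nitrogen N7 becomes bonded to C3, the alkene carbon with the ethyl group. C1-C3 drops to a single bond, and C4-N6 drops to a single bond. At the saddle point the reacting atoms form a ring of five atoms. The product is a five-membered ring of C3, N7, N6, C4 and C1 with a double bond between the two nitrogens, and the formal charges are gone. C4 now bears the acetyl group, C1 the formyl group and C3 the ethyl group, and each of these three carbons is a stereocentre with one hydrogen, its configuration as drawn. On geometries from B3LYP-D3(BJ)/def2-SVP throughout: electronic energies in the gas phase, with barriers from the separated molecules. -2.1 kcal/mol: by so much this step's barrier moves from M06-2X/def2-TZVP, 20.3 kcal/mol, to ωB97M-V/def2-TZVP, 18.2 kcal/mol. For that change the class's median is -1.5 kcal/mol over 633 steps computed alike; eight of ten lie between -2.0 kcal/mol and -0.9 kcal/mol; this step lies under the lower end of that span. Add the class's median to a barrier at M06-2X/def2-TZVP: in eight of ten or more of these steps the sum lay within 0.6 kcal/mol of the barrier at ωB97M-V/def2-TZVP; on a next step of the class allow for as much. For this step the sum is 18.8 kcal/mol and the barrier at ωB97M-V/def2-TZVP 18.2 kcal/mol: 0.6 kcal/mol apart, within the allowance.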